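At the reactant end of the path there are two molecules, and each bond stands as drawn. The step reads `FC(F)(F)[C:3]#[N+:1][O-:9].C1CC1[C:4]#[CH:8]>>FC(F)(F)[c:3]1[n:1][o:9][c:4](C2CC2)[cH:8]1`. The step drawn here, read from left to right, is a 1,3-dipolar cycloaddition of a nitrile oxide to an alkyne.

In the first molecule, `FC(F)(F)[C:3]#[N+:1][O-:9]`, C3 carries the trifluoromethyl group and is joined by a triple bond to N1, which bears a formal positive charge; N1 is joined to O9, which bears a formal negative charge. In the second molecule, `C1CC1[C:4]#[CH:8]`, C4 carries a cyclopropyl group and is joined by a triple bond to C8, which carries one hydrogen. Two bonds must form, and each links one molecule to the other. C3-C8 joins the carbon bearing the trifluoromethyl group to the carbon bearing the hydrogen. O9-C4 joins the oxygen to the carbon bearing the cyclopropyl group. N1 takes on no new partner. The result is `FC(F)(F)[c:3]1[cH:8][c:4](C2CC2)[o:9][n:1]1`, which has a ring of five atoms. Around that ring run C3, N1, O9, C4 and C8. The three-membered ring on C4 is drawn alike on both sides. C3-N1 and C8-C4, triple bonds on the left of the arrow, stand in the new ring on the right.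

For the numbers that come next, here the level is B3LYP-D3(BJ)/def2-SVP in the gas phase, energies are told in electronic energy and a barrier is measured from the complex of the two partners, save where something else is named. The bond orders are of Wiberg's kind, in the IAO basis.

Where does the transition state lie? 18% of the stretch of the path in which the bonds change lies before the transition state. At that saddle point the bonds to look at are C3-C8 and O9-C4: once 18% of the stretch of the path in which the bonds change lies behind, the electronic energy at B3LYP-D3(BJ)/def2-SVP in the gas phase has come to 12.7 kcal/mol above the complex of the two partners; C3-C8 measures 2.18 Å (bond order 0.27), O9-C4 measures 2.63 Å (0.14). How high is the climb to it? The step has a barrier that comes to 12.7 kcal/mol in electronic energy above the complex of the two partners at B3LYP-D3(BJ)/def2-SVP in the gas phase. Beside it stands a barrier that comes to 15.9 kcal/mol in electronic energy above the complex of the two partners at ωB97M-V/def2-TZVP//B3LYP-D3(BJ)/def2-SVP in the gas phase. How far have the two forming bonds changed at the transition state? The two forming bonds have made 17% of their change in bond order at the transition state, on average: by that measure (under 40% early, over 60% late) it is early; where it lies on the way, in per cent of the stretch, is another measure.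

Do C3-C8 and O9-C4 change together or one after the other? Along the path C3-C8 changes before O9-C4. C3-C8 is half changed at 35% of the stretch of the path in which the bonds change, and O9-C4 is half changed at 62% of that stretch. Along the path the bonds change in one stage.

What stands at C3-C8 and O9-C4 further along the path? Once 76% of the stretch of the path in which the bonds change lies behind, the electronic energy at B3LYP-D3(BJ)/def2-SVP in the gas phase has come to 39.8 kcal/mol below the complex of the two partners; C3-C8 measures 1.49 Å (bond order 1.10), O9-C4 measures 1.87 Å (0.74). At 76% of that stretch the path is not yet at its end: the energy there lies 43.0 kcal/mol above the minimum at the product end of the path. The step has a reaction energy that comes to -82.8 kcal/mol in electronic energy between the minima at the two ends of the path at B3LYP-D3(BJ)/def2-SVP in the gas phase.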